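`C[SiH2:8][CH2:6][C@@H:9](c1c(F)c(F)c(F)c(F)c1F)[F:4]`

Take nothing on trust but the drawing. Si8 carries a methyl group and two hydrogens and is bonded to the methylene carbon C6. C6 is bonded to C9, and C9 carries one hydrogen, the fluorine F4 and a pentafluorophenyl ring. The reaction as drawn is `C[SiH2:8][CH2:6][C@@H:9](c1c(F)c(F)c(F)c(F)c1F)[F:4]>>C[SiH2:8][F:4].Fc1c(F)c(F)c([CH:9]=[CH2:6])c(F)c1F`. As drawn, from left to right, this step is a four-centre beta-elimination of a 2-substituted ethylsilane. Si8-F4 forms, while Si8-C6 and C9-F4 break, and C6-C9 rises to a double bond.

From these structures one would expect F4 to lean toward Si8 with C9-F4 lengthening. The forecaster reasoned that a pentacoordinate-like silicon could hold both fluorine and carbon for a while. Si8-C6 should therefore release only after the contact between Si8 and F4 had developed. C9-F4 would then change before Si8-C6. The path should run in two stages, a fluoride transfer and then the cleavage of Si8-C6. The forecaster argued that C9-F4 would have to give way before the silicon-fluorine bond could compensate. The transition state should therefore sit at the middle of the path. The forecaster reasoned that loosening C9-F4 would put positive character on C9. The pentafluorophenyl ring should destabilise that character and raise the barrier. Silicon on the neighbouring carbon should offset part of this.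

Now to the calculation. Unless something else is named, barriers are counted from the minimum at the reactant end of the path and given in electronic energy, in the gas phase, at B3LYP-D3(BJ)/def2-SVP. By bond order is meant the Wiberg bond order in the IAO basis.

How far is F4 from Si8 at the foot of the climb? 1% into the stretch of the path in which the bonds change, the electronic energy at B3LYP-D3(BJ)/def2-SVP in the gas phase stands at 7.3 kcal/mol above the minimum at the reactant end of the path; Si8-F4 is 2.44 Å long (bond order 0.06), Si8-C6 is 1.92 Å long (0.86), C9-F4 is 1.43 Å long (0.80).

And where does the transition state lie? The transition state lies at 50% of the stretch of the path in which the bonds change. The blind forecast that the transition state would be central holds: the three forming and breaking bonds have made 50% of their change in bond order at the transition state, on average: by that measure (under 40% early, over 60% late) it is central; where it lies on the way, in per cent of the stretch, is another measure.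

Do the three bonds change together or one after the other? C9-F4 reaches half of its change at 42% of the stretch of the path in which the bonds change, Si8-F4 reaches half of its change at 52% of that stretch, and Si8-C6 reaches half of its change at 57% of that stretch.

Which is further along at the saddle, Si8-C6 or C9-F4? At the transition state, Si8-C6 is less advanced than C9-F4. As for the sequence along the path, the blind forecast that C9-F4 would change before Si8-C6 along the path has the numbers leaning in its favour: they put C9-F4 ahead, though not by enough on every measure for a firm call.

How many stages does the path pass through? The forecast that the path would run in two stages does not hold: the path runs in one stage.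

What does the climb cost? The calculation arrives at a barrier that comes to 32.0 kcal/mol above the minimum at the reactant end of the path, in electronic energy at ωB97M-V/def2-TZVP//B3LYP-D3(BJ)/def2-SVP in the gas phase. Beside it stands a barrier that comes to 32.4 kcal/mol above the minimum at the reactant end of the path, in electronic energy at B3LYP-D3(BJ)/def2-SVP in the gas phase. The blind forecast of 35.0 kcal/mol for the barrier in electronic energy above the minimum at the reactant end of the path at B3LYP-D3(BJ)/def2-SVP in the gas phase was 2.6 kcal/mol too high.

What is left of Si8-C6 and C9-F4 past the saddle? 74% into the stretch of the path in which the bonds change, the electronic energy at B3LYP-D3(BJ)/def2-SVP in the gas phase stands at 20.6 kcal/mol above the minimum at the reactant end of the path; Si8-F4 is 1.74 Å long (bond order 0.55), Si8-C6 is 2.34 Å long (0.24), C9-F4 is 2.19 Å long (0.06).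

At 74% of that stretch the path is not yet at its end: the energy there lies 41.9 kcal/mol above the minimum at the product end of the path. The whole path shows a reaction energy that comes to -21.3 kcal/mol between the minima at the two ends of the path, in electronic energy at B3LYP-D3(BJ)/def2-SVP in the gas phase.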